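Look at the step as drawn, `OC[C:3](=[CH2:5])[CH2:2][CH2:7][C:4](CO)=[CH2:8]>>OC[C:3]([CH2:5][CH2:8][C:4](CO)=[CH2:7])=[CH2:2]`: one hydroxymethyl group sits on C3 and another on C4, and those two carbons are the inner ends of the two alkenes. The outer ends, C5 and C8, are bare methylene groups. C2 and C7 are the two methylene groups of the chain that links C3 to C4, and they are bonded to each other. The hydroxymethyl groups carry no labels of their own, so they stand next to the bonds that change and take part in none of them. Count along the chain from C5 to C8 and you pass C3, C2, C7 and C4, so the two alkenes are separated by exactly two saturated carbons. That spacing marks a Cope rearrangement. The two bare ends join, and C5-C8 is the new bond. C2-C7 breaks in the same step. The double bonds shift over with it: C3-C2 rises to a double bond, C7-C4 rises to a double bond, and C5-C3 and C4-C8 each drop to a single bond. Now C2 and C7 are the methylene ends of the alkenes, and C5 and C8 make up the chain. The hydroxymethyl groups have stayed on C3 and C4 all the way. Strip the labels and the product, `C=C(CO)CCC(=C)CO`, is the same molecule as the reactant, `C=C(CO)CCC(=C)CO`, so the step turns a molecule into a copy of itself. At the saddle point the reacting atoms form a ring of six atoms, in the shape of a boat. What it costs to reach that boat is the question for anyone planning this step.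

Energies are electronic, at B3LYP-D3(BJ)/def2-SVP; the barrier is counted from the minimum at the reactant end of the path; each number in a solvent rests on single points at the gas-phase geometries and is set against the gas phase; 0.5 kcal/mol or less counts as about the same. The calculation gives this step a barrier of 40.8 kcal/mol in the gas phase. In the conductor-like model acetonitrile lowers the barrier by 1.3 kcal/mol and toluene lowers it by 0.7 kcal/mol. In SMD acetonitrile lowers the barrier by 1.7 kcal/mol and toluene lowers it by 0.7 kcal/mol. For each solvent the two continuum models, the conductor-like one and SMD, give barriers within 0.5 kcal/mol of each other. By charge is meant the IAO charge. The labelled atoms are the six carbons of the two alkenes and the chain between them, namely C2, C3, C4, C5, C7 and C8: C5-C8 forms, C2-C7 breaks, C3-C2 and C7-C4 rise to double bonds, and C5-C3 and C4-C8 drop to single bonds. At the transition state the labelled atoms bear about as much charge, signs aside, as at the reactant end of the path. Take 100 steps computed alike whose labelled atoms bear about as much charge, signs aside, at the transition state: acetonitrile in the conductor-like model lowers the barrier in 51 of them, leaves it about the same in 33 and raises it in 16; this step is among the 51 with the lower barrier; in SMD acetonitrile lowers this step's barrier.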